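A: We begin at the reactant end of the path, with every bond as drawn on the left of this step: `COC(=O)C[CH2:3][C:4](=[O:1])[N-:7][Br:2]>>COC(=O)C[CH2:3][N:7]=[C:4]=[O:1].[Br-:2]`.

B: Give it its name, then read the left side to me atom by atom.

A: The step drawn here, read from left to right, is a Hofmann rearrangement of an N-haloamide anion to an isocyanate and a halide ion.

A: Reading from the left, there is a methyl ester group, then a methylene carbon, then C3, which is a second methylene carbon. C3 is bonded to C4. C4 carries O1 as a carbonyl oxygen and is singly bonded to N7. N7 is drawn as an anion and carries Br2.

B: Now the right side, and keep to what is drawn.

A: The species there are `COC(=O)C[CH2:3][N:7]=[C:4]=[O:1]` and `[Br-:2]`. N7 now stands on C3 and is doubly bonded to C4, C4 is doubly bonded to O1, and Br2 is a free ion. The ester group and its methylene neighbour are drawn alike on both sides.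

B: Then list the changes, bond by bond.

A: C3-N7 forms. C3-C4 breaks. N7-Br2 breaks. C4-N7 rises to a double bond. So C3 leaves C4 and ends up on N7, while C4 keeps both O1 and N7.

B: Fix the terms for me, and then we walk the path.

A: Unless something else is named, an energy here is an electronic energy at B3LYP-D3(BJ)/ma-def2-SVP (with p functions on hydrogen) in a conductor-like polarizable continuum model of water, and a barrier is counted from the minimum at the reactant end of the path; the geometries were optimised in that medium too. By bond order is meant the Wiberg bond order in the IAO basis, by charge the IAO charge.

B: Look at N7 with its neighbours Br2 and C3, and at C3-C4. Where do these atoms stand at a point on the climb?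

A: 27% into the stretch of the path in which the bonds change, the electronic energy at B3LYP-D3(BJ)/ma-def2-SVP (with p functions on hydrogen) in a conductor-like polarizable continuum model of water stands at 14.0 kcal/mol above the minimum at the reactant end of the path; C3-N7 is 2.20 Å long (bond order 0.12), C3-C4 is 1.61 Å long (0.78), N7-Br2 is 2.45 Å long (0.60).

B: Where does the transition state lie?

A: The transition state comes at 43% of the stretch of the path in which the bonds change.

B: How high is it?

A: The calculation gives a barrier of 17.9 kcal/mol in electronic energy above the minimum at the reactant end of the path at B3LYP-D3(BJ)/ma-def2-SVP (with p functions on hydrogen) in a conductor-like polarizable continuum model of water. Beside it stands a barrier of 20.7 kcal/mol in electronic energy above the minimum at the reactant end of the path at ωB97M-V/def2-TZVP//B3LYP-D3(BJ)/ma-def2-SVP (with p functions on hydrogen) in a conductor-like polarizable continuum model of water.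

B: How far have the bond changes come at that saddle point?

A: Judged by how far the bond changes have come at the transition state, 47% on average (under 40% early, over 60% late), the transition state is central; the per cent of the stretch says where it lies on the way, which is another measure.

B: Do the bonds change together or one after the other?

A: Along the path N7-Br2 changes before C3-N7. The path runs in one stage.

B: Where does each of the three drawn bonds reach the middle of its change?

A: N7-Br2 reaches half of its change at 34% of the stretch of the path in which the bonds change; C3-C4 reaches half of its change at 47% of that stretch; C3-N7 reaches half of its change at 57% of that stretch.

B: Now go past the transition state and look at C3 and N7 again, with C4 and Br2 beside them. Where do these atoms stand on the other side?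

A: 97% into the stretch of the path in which the bonds change, the electronic energy at B3LYP-D3(BJ)/ma-def2-SVP (with p functions on hydrogen) in a conductor-like polarizable continuum model of water stands at 19.5 kcal/mol below the minimum at the reactant end of the path; C3-N7 is 1.52 Å long (bond order 0.88), C3-C4 is 2.14 Å long (0.06), N7-Br2 is 3.19 Å long (0.01). At 97% of that stretch the path is not yet at its end: the energy there lies 22.9 kcal/mol above the minimum at the product end of the path. The step has a reaction energy in electronic energy between the minima at the two ends of the path at B3LYP-D3(BJ)/ma-def2-SVP (with p functions on hydrogen) in a conductor-like polarizable continuum model of water that comes to -42.4 kcal/mol.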